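`c1nc(Nc2nc3c([nH]2)cc(-c2cc(C(F)(F)F)c(F)cc2)nc3)c[c:5]([cH:2]1)[C:7]([N:6]1[C@@H:3]2CN[C@@H](C2)[CH2:1]1)=[O:4]`

A: A benzene ring bearing a fluorine and a trifluoromethyl group is joined by a single bond to the pyridine half of a fused pyridine and imidazole. An amino nitrogen links the imidazole carbon between its ring nitrogens to another pyridine ring, and C5 of that ring carries the carbonyl carbon C7, which is bonded to O4 and to N6 of a bridged diazabicycle.

B: Here it is: `c1nc(Nc2nc3c([nH]2)cc(-c2cc(C(F)(F)F)c(F)cc2)nc3)c[c:5]([cH:2]1)[C:7]([N:6]1[C@@H:3]2CN[C@@H](C2)[CH2:1]1)=[O:4]`. The moving bond is C7-N6, which joins the carbonyl carbon to the ring nitrogen.

A: What happens here is a turn about the carbon-nitrogen bond in a tertiary amide.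

B: On N6 sit C1, a ring methylene, and C3, a bridgehead methine. The other nitrogen of the bicycle carries a hydrogen and stands across the bridged frame from N6.

A: OrbMol v2 (a neural network potential) gave both geometries and energies.

B: The forecaster saw the kind of step, the drawing and a short note on the start, and no number. It reasoned that the partial double bond of C7-N6 set the barrier, and that at the saddle the nitrogen lone pair had to leave the pi system of the carbonyl, taking the bond to near single-bond length with N6 clearly pyramidal. It weighed the electron-poor pyridine on C7, which competed little with the nitrogen, against the lower barriers of aryl amides, whose rings conjugated with the carbonyl and were twisted in the ground state. It judged that the bicyclic frame pinched the angle at N6, left that nitrogen somewhat pyramidal at the minimum, weakened the ground-state resonance and made pyramidalisation at the saddle cheap. C3 and C1 differed a little in steric demand, it thought, but the frame was tied back and clashed little. It set aside the distant secondary amine, whose geometry looked poor for stabilising the twisted form. It then committed to a figure for the barrier and another for the axis at the saddle.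

A: What did the calculation find for the energy?

B: Barriers count from the starting minimum, as gas-phase electronic energy.

A: The computation finds a barrier of 14.4 kcal/mol.

B: The path was traced from a single initial conformer.

A: The forecast of 13.0 kcal/mol for the barrier proved 1.4 kcal/mol too low.

B: End minus start comes to 0.3 kcal/mol, and the two count as level. At the outset C1 stands on the side of O4, and at the finish C3 does.

A: How do the ring carbons travel around the axis?

B: The torsion angle O4-C7-N6-C1 passes from about -5° through 61° at the top to about 160°. The torsion angle O4-C7-N6-C3 goes from about -160° at the outset to -57° at the top and to about 10° at the finish. At the top C1 and C3 straddle the carbonyl plane and lean toward O4.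

A: And the moving bond itself?

B: At the top C7-N6 is 1.43 Å; it is 1.35 Å at the outset and 1.35 Å at the finish. The forecast of 1.45 Å for the axis at the transition state came out 0.02 Å too long.

A: What happens at N6 and at the carbonyl?

B: The angle sum at N6 reads about 330° at the top, against 356° at the outset and 355° at the finish. C7-O4 is 1.22 Å at the outset, 1.21 Å at the top and 1.22 Å at the finish.

A: Does the pyridine ring on C7 stay still?

B: A turn about C7-C5 comes with the motion. At the outset the twist about C7-C5 (zero when flat) is about 50°, at the top about 0°, at the finish about 50°. At the top C7-C5 reads 1.50 Å; it is 1.51 Å at the outset and 1.51 Å at the finish.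

A: Which level of theory stands behind these numbers?

B: OrbMol v2 imitates ωB97M-V/def2-TZVPD.

A: Is there another route for the turn?

B: Just one of the two ways over the top was calculated.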